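What happens between dimethyl sulfide and this peracid, and what barrier should I allow for on a next step of the same kind?

Start with the groups on the reacting atoms. In `C[S:9]C`, dimethyl sulfide, S9 carries two methyl groups and nothing else, and no atom has a formal charge. In `CC(C)[C:6](=[O:7])[O:4][OH:1]`, C6 carries an isopropyl group, a double bond to O7 and a single bond to O4. O4 is joined to O1 by a single bond between the two oxygens, and O1 ends the chain with H1. C6 therefore holds both the carbonyl oxygen O7 and the chain of O4 and O1. The whole step as drawn is `C[S:9]C.CC(C)[C:6](=[O:7])[O:4][OH:1]>>C[S:9](C)=[O:1].CC(C)[C:6]([OH:7])=[O:4]`.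

As drawn, from left to right, this step is an oxidation of a sulfide or thiophene at sulfur by a peracid.

Now take the bonds that change. Two bonds form: S9-O1 and H1-O7. Two bonds break: O1-H1 and O1-O4. O1 gives up both of its neighbours, H1 and O4, and takes S9 as its sole neighbour. H1 passes from O1 to O7, and both of these oxygens start in the same peracid molecule. O4 stays on C6, where O4-C6 rises to a double bond, while C6-O7 drops to a single bond. No bond to the isopropyl group or to either methyl group changes. What is new in the products is the double bond from S9 to O1 in the sulfoxide `CS(C)=O`, and the hydrogen on O7 in the carboxylic acid `CC(C)C(=O)O`.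

Electronic energies in the gas phase, barriers from the separated molecules; both levels on geometries from B3LYP-D3(BJ)/def2-SVP.

This step's barrier reads 17.7 kcal/mol at M06-2X/def2-TZVP and 14.9 kcal/mol at ωB97M-V/def2-TZVP, a move by -2.8 kcal/mol.

The class's own record, 56 steps computed alike: a median move of -3.1 kcal/mol, eight of ten from -3.6 kcal/mol to -2.9 kcal/mol: this step lies over the upper end of that span.

What to allow for on a next step of this class computed alike: 0.5 kcal/mol around the barrier at M06-2X/def2-TZVP with the class's median added, as in eight of ten or more of these steps.

For this step the sum is 14.6 kcal/mol and the barrier at ωB97M-V/def2-TZVP 14.9 kcal/mol: 0.3 kcal/mol apart, within the allowance.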